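Look at the bonds you have to make and break in `N#CC[N:8]=[N+:3]=[N-:4].N#CC[C:9]1=[CH:1]CCCC1>>N#CC[N:8]1[N:3]=[N:4][C@@H:1]2CCCC[C@:9]12CC#N`. N8-C9 forms, and N4-C1 forms. These two new bonds close a ring of five atoms in the product: N8, N3, N4, C1 and C9. C1 and C9 already belong to a ring of six atoms. On the other side of the ledger, C9-C1 drops to a single bond. N8-N3 drops to a single bond too. The cyanomethyl group on N8 stays where it is, and so does the one on C9. The step drawn here, read from left to right, is a 1,3-dipolar cycloaddition of an azide to an alkene.

So what do you want to know? How high is the barrier of this step? Counted from where? And does the number move when you change the level or the medium?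

Take one convention to begin with: energies are given in electronic energy at ωB97M-V/def2-TZVP//B3LYP-D3(BJ)/def2-SVP in the gas phase and a barrier is counted from the separated molecules, unless something else is named. On those terms the step faces a 17.8 kcal/mol barrier in electronic energy above the separated molecules at ωB97M-V/def2-TZVP//B3LYP-D3(BJ)/def2-SVP in the gas phase.

Now ask about the starting point. The reactant end of the path is a complex of the two partners, a minimum of its own. Start the count there and you meet a 26.2 kcal/mol barrier in electronic energy above the complex of the two partners at ωB97M-V/def2-TZVP//B3LYP-D3(BJ)/def2-SVP in the gas phase. The saddle point is the same one; the zero has moved. How far apart do the two zeros lie? Counted from the complex of the two partners the barrier in electronic energy at B3LYP-D3(BJ)/def2-SVP in the gas phase is 11.2 kcal/mol higher than counted from the separated molecules. One caution: in a basis of this size each partner borrows the other's basis functions once the two are close, which lowers the complex and the transition state by a few kcal/mol against the separated molecules (basis-set superposition).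

Next, hold the structures still and change the level alone. The barrier in electronic energy above the separated molecules in the gas phase, always with the saddle point and the minima on both sides as optimised at B3LYP-D3(BJ)/def2-SVP, comes to 10.6 kcal/mol at B3LYP-D3(BJ)/def2-SVP, 15.8 kcal/mol at B3LYP-D3(BJ)/def2-TZVP, 15.4 kcal/mol at PBE0-D3(BJ)/def2-TZVP, 20.4 kcal/mol at ωB97X-D/def2-TZVP and 17.8 kcal/mol at ωB97M-V/def2-TZVP. What is the shift against the level of the geometries themselves? Going from B3LYP-D3(BJ)/def2-SVP to B3LYP-D3(BJ)/def2-TZVP//B3LYP-D3(BJ)/def2-SVP, in electronic energy in the gas phase, raises the barrier, counted from the separated molecules, by 5.2 kcal/mol. Next, going from B3LYP-D3(BJ)/def2-SVP to PBE0-D3(BJ)/def2-TZVP//B3LYP-D3(BJ)/def2-SVP, in electronic energy in the gas phase, raises the barrier, counted from the separated molecules, by 4.8 kcal/mol. For the third comparison, going from B3LYP-D3(BJ)/def2-SVP to ωB97X-D/def2-TZVP//B3LYP-D3(BJ)/def2-SVP, in electronic energy in the gas phase, raises the barrier, counted from the separated molecules, by 9.8 kcal/mol.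

Last come the surroundings. Keep the level of the geometries and put a continuum around the molecules. Going from the gas phase to a conductor-like polarizable continuum model of acetonitrile at B3LYP-D3(BJ)/def2-SVP, in electronic energy, raises the barrier, counted from the separated molecules, by 2.7 kcal/mol, and going from the gas phase to the SMD (solvation model based on density) continuum model of acetonitrile at B3LYP-D3(BJ)/def2-SVP, in electronic energy, raises the barrier, counted from the separated molecules, by 1.6 kcal/mol. For the other solvent, going from the gas phase to a conductor-like polarizable continuum model of toluene at B3LYP-D3(BJ)/def2-SVP, in electronic energy, raises the barrier, counted from the separated molecules, by 1.5 kcal/mol, and going from the gas phase to the SMD (solvation model based on density) continuum model of toluene at B3LYP-D3(BJ)/def2-SVP, in electronic energy, moves the barrier, counted from the separated molecules, by 0.7 kcal/mol: the two values count as about the same.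

Where does the step lead? You get a -18.4 kcal/mol reaction energy in electronic energy between the minima at the two ends of the path at B3LYP-D3(BJ)/def2-SVP in the gas phase. The calculation gives a -23.7 kcal/mol reaction energy in electronic energy between the minima at the two ends of the path at ωB97M-V/def2-TZVP//B3LYP-D3(BJ)/def2-SVP in the gas phase.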